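Which number is "the barrier" of a step, when one saddle point can be quoted in so many ways?

Take a concrete case and start from the drawing, `Brc1ccc([C:8]#[CH:9])cc1.C1CO[BH:1]O1>>Brc1ccc(/[CH:8]=[CH:9]/[B:1]2OCCO2)cc1`. On the left stands a terminal alkyne: C8 carries the ring with the bromine at its para position, and C9 is the end carbon with its own hydrogen. The partner, `[BH:1]1OCCO1`, is a five-membered ring. B1 sits between the two ring oxygens and carries H1. Reading across the arrow, C9-B1 forms, C8-H1 forms and B1-H1 breaks. The step drawn here, read from left to right, is a hydroboration of an alkyne by a free monomeric borane, boron and hydrogen adding to one side over four centres.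

One saddle point lies between these two sides, and the questions are plain. How high is it? Does the height depend on the kind of energy? On the level of theory? On the medium?

Start with a convention. What follows is electronic energy at ωB97M-V/def2-TZVP on geometries from B3LYP-D3(BJ)/def2-SVP in the gas phase, with each barrier counted from the separated molecules, wherever nothing else is named. On that footing the calculation finds a 35.1 kcal/mol barrier at ωB97M-V/def2-TZVP//B3LYP-D3(BJ)/def2-SVP in the gas phase, in electronic energy, above the separated molecules.

Now walk through the kinds of energy, starting from that bare value. The first correction leaves the saddle point with a 34.9 kcal/mol barrier at ωB97M-V/def2-TZVP//B3LYP-D3(BJ)/def2-SVP in the gas phase, in electronic energy with zero-point energy, above the separated molecules. The next kind brings a 34.5 kcal/mol barrier at ωB97M-V/def2-TZVP//B3LYP-D3(BJ)/def2-SVP in the gas phase, in enthalpy, above the separated molecules. Last comes the quantity of activation that enters the rate constant of transition-state theory: what it costs, at a given temperature and standard state, to bring the reactants up to the transition state. The first version of it gives a 46.5 kcal/mol barrier at ωB97M-V/def2-TZVP//B3LYP-D3(BJ)/def2-SVP in the gas phase, in free energy (harmonic, 1 atm), above the separated molecules. Handling the low modes differently yields a 47.4 kcal/mol barrier at ωB97M-V/def2-TZVP//B3LYP-D3(BJ)/def2-SVP in the gas phase, in free energy (low modes after Grimme, 1 atm), above the separated molecules. Switching the standard state of the first version yields a 44.6 kcal/mol barrier at ωB97M-V/def2-TZVP//B3LYP-D3(BJ)/def2-SVP in the gas phase, in free energy (harmonic, 1 M), above the separated molecules. The same switch for the second version arrives at a 45.5 kcal/mol barrier at ωB97M-V/def2-TZVP//B3LYP-D3(BJ)/def2-SVP in the gas phase, in free energy (low modes after Grimme, 1 M), above the separated molecules.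

What happens if the geometries stay put and only the level of theory is exchanged? On the geometries optimised at B3LYP-D3(BJ)/def2-SVP, the saddle point's and those of the minima on both sides, the barrier in electronic energy above the separated molecules in the gas phase comes to 32.9 kcal/mol at B3LYP-D3(BJ)/def2-SVP, 26.4 kcal/mol at PBE0-D3(BJ)/def2-SVP, 30.4 kcal/mol at PBE0-D3(BJ)/def2-TZVP, 35.8 kcal/mol at ωB97X-D/def2-TZVP and 35.1 kcal/mol at ωB97M-V/def2-TZVP. Each can also be set against the level that produced the geometries. To begin, from B3LYP-D3(BJ)/def2-SVP to PBE0-D3(BJ)/def2-SVP//B3LYP-D3(BJ)/def2-SVP the barrier, counted from the separated molecules, falls by 6.5 kcal/mol; both barriers are in electronic energy in the gas phase. Next, from B3LYP-D3(BJ)/def2-SVP to PBE0-D3(BJ)/def2-TZVP//B3LYP-D3(BJ)/def2-SVP the barrier, counted from the separated molecules, falls by 2.5 kcal/mol; both barriers are in electronic energy in the gas phase. Then, from B3LYP-D3(BJ)/def2-SVP to ωB97X-D/def2-TZVP//B3LYP-D3(BJ)/def2-SVP the barrier, counted from the separated molecules, rises by 2.9 kcal/mol; both barriers are in electronic energy in the gas phase.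

Does the medium move the saddle point? Two solvents, with two continuum models for each, were tried in the calculation. First, at B3LYP-D3(BJ)/def2-SVP, in electronic energy, a conductor-like polarizable continuum model of acetonitrile in place of the gas phase moves the barrier, counted from the separated molecules, by 0.8 kcal/mol: the two values count as about the same. With the second model, at B3LYP-D3(BJ)/def2-SVP, in electronic energy, the SMD (solvation model based on density) continuum model of acetonitrile in place of the gas phase moves the barrier, counted from the separated molecules, by 0.6 kcal/mol: the two values count as about the same. For the other solvent, at B3LYP-D3(BJ)/def2-SVP, in electronic energy, a conductor-like polarizable continuum model of toluene in place of the gas phase moves the barrier, counted from the separated molecules, by 0.4 kcal/mol: the two values count as about the same. And with its second model, at B3LYP-D3(BJ)/def2-SVP, in electronic energy, the SMD (solvation model based on density) continuum model of toluene in place of the gas phase moves the barrier, counted from the separated molecules, by 0.4 kcal/mol: the two values count as about the same.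

Where does the step lead, then? The path ends with a -46.6 kcal/mol reaction energy at B3LYP-D3(BJ)/def2-SVP in the gas phase, in electronic energy, between the minima at the two ends of the path. It closes with a -44.5 kcal/mol reaction energy at ωB97M-V/def2-TZVP//B3LYP-D3(BJ)/def2-SVP in the gas phase, in electronic energy, between the minima at the two ends of the path.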